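`C[C:8]#[N+:7][N-:2]/[CH:9]=[C:5](/Br)[CH3:6]`

The bond H6-C8 has to be made and the bond H6-C6 has to be broken in `C[C:8]#[N+:7][N-:2]/[CH:9]=[C:5](/Br)[CH3:6]>>C/[CH:8]=[N:7]/[N:2]=[CH:9]\[C:5](Br)=[CH2:6]`. As drawn, from left to right, this step is a [1,6] shift of hydrogen from a methyl group, cis to the dipole on the far carbon of the vinyl group, to the nitrile carbon of an N-vinyl nitrile imine, giving an azine. This shift is one of two rival steps of this nitrile imine, and this calculation does not show it to beat the other, ring closure to a 4H-pyrazole.

What does the reactant carry at its reacting atoms? C8 is the nitrile carbon: it bears a methyl group and is triply bonded to N7, which carries the positive charge, while N2 carries the negative charge. N2 is joined to C9, a vinyl carbon bearing one hydrogen and doubly bonded to C5. C5 bears bromine and the methyl carbon C6, and H6 is one of the three hydrogens on C6.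

What is new in the product? C8 now bears the former H6 beside its methyl group, and C6 is a methylene end. C6-C5 rises to a double bond, C9-N2 rises to a double bond, C5-C9 drops to a single bond and N7-C8 drops to a double bond. Neither nitrogen carries a formal charge.

The geometries come from B3LYP-D3(BJ)/def2-SVP; the barriers, electronic energies in the gas phase, count from the reactant at its lowest located minimum. From M06-2X/def2-TZVP to ωB97M-V/def2-TZVP this step's barrier goes from 28.6 kcal/mol to 26.7 kcal/mol: by -1.9 kcal/mol. In its class the 99 steps computed alike have a median move of -1.9 kcal/mol; the middle eight tenths reach from -3.8 kcal/mol to -1.4 kcal/mol: this step lies inside that span. For a next step of this class computed alike, add the class's median to its barrier at M06-2X/def2-TZVP and allow 1.9 kcal/mol either way for the barrier at ωB97M-V/def2-TZVP: in the class itself that held for eight of ten or more of the steps. If nothing is added, this step's barrier at M06-2X/def2-TZVP is 1.9 kcal/mol off the one at ωB97M-V/def2-TZVP; the sum comes to 26.7 kcal/mol with the median, 0.0 kcal/mol away: within the allowance. This step is not among the 99 steps counted.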